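`C[Si](C)(C)C[C:7]1=[CH:1][CH:6]=[CH:3][C@@H:8]1[SiH3:5]`

When the silyl group leaves C8, can the calculation tell which of its two ring neighbours, C3 or C7, receives it?

Begin with what is drawn. The starting structure is `C[Si](C)(C)C[C:7]1=[CH:1][CH:6]=[CH:3][C@@H:8]1[SiH3:5]`. Its five-membered ring holds two double bonds. C8 is the saturated ring carbon and carries the silyl group, whose silicon is Si5. C7 stands next to it and carries the trimethylsilylmethyl group; C3 stands on the other side and carries a hydrogen atom. C7 is doubly bonded to C1, and C3 to C6.

Path 1 is `C[Si](C)(C)C[C:7]1=[CH:1][CH:6]=[CH:3][C@@H:8]1[SiH3:5]>>C[Si](C)(C)C[C:7]1=[CH:8][C@@H:3]([SiH3:5])[CH:6]=[CH:1]1`. Here Si5-C8 breaks and Si5-C3 forms. C8-C7 rises to a double bond, C6-C1 rises to a double bond, C3-C6 drops to a single bond and C1-C7 drops to a single bond.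

Path 2 is `C[Si](C)(C)C[C:7]1=[CH:1][CH:6]=[CH:3][C@H:8]1[SiH3:5]>>C[Si](C)(C)C[C@:7]1([SiH3:5])[CH:1]=[CH:6][CH:3]=[CH:8]1`. Here Si5-C8 breaks as well, but Si5-C7 forms. C8-C3 rises to a double bond, C1-C6 rises to a double bond, C7-C1 drops to a single bond and C6-C3 drops to a single bond. The starting structures drawn for the two paths are mirror images, but either enantiomer can take either path.

So the fork lies in one atom, the carbon that receives the silicon. What has to be known next is absent from the drawings. How far has each new bond come at its transition state? How high is each barrier? And what, if anything, sets the two transition states apart?

A careful reader wants the measures named before any claim is made: bond orders are Wiberg bond orders in the IAO basis and charges are IAO charges, at B3LYP-D3(BJ)/def2-SVP. Take the new bond at C3 on path 1. Si5-C3 stands at 52% of its change in bond order at the transition state of path 1. The new bond on the other path is the one at C7, and Si5-C7 stands at 53% of its change in bond order at the transition state of path 2.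

Those shares describe bonding and carry no energy. For the barriers a convention is needed: barriers are counted from the reactant at its lowest located minimum; unless something else is named they are given in electronic energy, in the gas phase, at ωB97M-V/def2-TZVP//B3LYP-D3(BJ)/def2-SVP. From that common zero, the barrier in electronic energy above the reactant at its lowest located minimum at ωB97M-V/def2-TZVP//B3LYP-D3(BJ)/def2-SVP in the gas phase on path 1, 13.5 kcal/mol, and that on path 2, 13.2 kcal/mol, are about the same. Stated as a gap, the barrier in electronic energy above the reactant at its lowest located minimum at ωB97M-V/def2-TZVP//B3LYP-D3(BJ)/def2-SVP in the gas phase of path 2 and that of path 1 lie 0.3 kcal/mol apart, which counts as about the same. On the choice between C3 and C7, path 2 and path 1 lie too close to name a winner.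

The barriers settle that much, and the transition states themselves remain to be inspected. Where does each stand along its path? The transition state is central in both paths. What of the bond being lost, and of the two atoms it joins? Set side by side, the two paths are about the same in the share of its change in bond order that Si5-C8 has made, the charge on Si5 and the charge on C8, all at the transition state.

That leaves the atom in which the paths differ by construction. What charge does the receiving carbon hold at the saddle point? The calculation finds C3 with a charge of -0.26 e at the transition state of path 1 and C7 with a charge of -0.08 e at the transition state of path 2.

The products deserve the same scrutiny. On path 1 the silyl group ends on C3, beside a hydrogen atom. On path 2 it ends on C7, beside the trimethylsilylmethyl group. Each product ring again holds two double bonds. How do the two products stand against the reactant in energy? For the two sides of each reaction, the reaction energy in electronic energy between the separate, relaxed molecules of the two sides at ωB97M-V/def2-TZVP//B3LYP-D3(BJ)/def2-SVP in the gas phase on path 1, -0.5 kcal/mol, is lower than that on path 2, 4.3 kcal/mol.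

One check remains for a sceptic: what do the barriers come to at the level used for the geometries? The barrier in electronic energy above the reactant at its lowest located minimum at B3LYP-D3(BJ)/def2-SVP in the gas phase on path 1, 15.1 kcal/mol, and that on path 2, 14.9 kcal/mol, are about the same.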